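Two bonds have to break in `CC[c:5]1[n:1][n:2](CC)[c:4](=O)[o:3]1>>CC[C:5]#[N+:1][N-:2]CC.O=[C:4]=[O:3]`: C5-O3 and N2-C4, and no pair of atoms that stands apart in the reactant comes to be bonded. The reactant is a neutral five-membered ring of two carbons, two nitrogens and one oxygen, with a further oxygen outside the ring as a carbonyl oxygen. C5 carries an ethyl group and is joined to N1 and O3. N2 carries a second ethyl group and is joined to N1 and C4. N1 carries no substituent and stands between C5 and N2. C4 bears the carbonyl oxygen and is joined to O3. With both bonds gone, the ring opens into two molecules. One is carbon dioxide, in which C4-O3 rises to a double bond and C4 stands between its two oxygens. The other is an open chain in which C5 and N1 share a triple bond, N1 bears a formal positive charge and N2 a formal negative charge. The numbers of 34 reactions of our own computing, each, as drawn, a loss of carbon dioxide from a 1,3,4-oxadiazol-2(3H)-one to a nitrile imine, stand together on a card (a summary in numbers, counted over reactions of one class) of this reaction's class; without exception they start from a 3-methyl-1,3,4-oxadiazol-2-one with a group at position 5, a 3-ethyl-1,3,4-oxadiazol-2-one with a carbon group at position 5, a 5-methyl or 5-phenyl-1,3,4-oxadiazol-2-one with a group on nitrogen 3, or a 5-methyl-3-phenyl-1,3,4-oxadiazol-2-one with a group in the meta position. A barrier counts from the minimum at the reactant end of the path; all energies are electronic, at ωB97M-V/def2-TZVP//B3LYP-D3(BJ)/def2-SVP in the gas phase. On the card the middle eight tenths of the barriers run from 57.0 kcal/mol to 61.1 kcal/mol, around a median of 58.8 kcal/mol. As an estimate for a member left out, the median of the others has a mean absolute error of 1.6 kcal/mol; for 79% of the members it lies within two kcal/mol. The card's estimate for this reaction, made without it, comes to 58.8 kcal/mol. 59.3 kcal/mol is the barrier from this reaction's own calculation. Held against the range that eight in ten of the card's barriers fill, this barrier lies inside it. By 0.5 kcal/mol the estimate is too low: a miss smaller than the card's mean error, 1.6 kcal/mol. At the saddle point, for C5-O3 the card's middle eight tenths run from 2.30 Å to 2.52 Å, the card's estimate is 2.47 Å, the calculated length 2.52 Å; for N2-C4 the card's middle eight tenths run from 1.65 Å to 1.76 Å, the card's estimate is 1.67 Å, the calculated length 1.67 Å.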